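On seeing `[H]/N=[CH:6]\[C:3](=C)[CH:7]=[O:1]` beside `[H]/N=[CH:6]\[O:1][CH:7]=[C:3]=C`, the forecaster thought of a shift of one carbon across a three-atom unit. The drawn structures show what has to happen. C6, the carbon of the imine group, is bonded to C3 in the reactant and to O1 in the product. The C3-C6 bond breaks and the C6-O1 bond forms. C7-O1 drops to a single bond, and C3-C7 rises to a double bond, so that C3 ends up as the middle carbon of an allene. The whole change, with labels, is `[H]/N=[CH:6]\[C:3](=C)[CH:7]=[O:1]>>[H]/N=[CH:6]\[O:1][CH:7]=[C:3]=C`. The reacting atoms C6, C3, C7 and O1 make up a ring of four atoms at the transition state.

The forecaster reasoned that a migration of this kind has no comfortable orbital pathway, and it reasoned that the migrating carbon would be tied only weakly to either end of the small ring. The barrier was therefore expected to be very high for a unimolecular step. The forecaster argued that the imine on C6 could lend some of its own density to the bridging arrangement and that the oxygen would accept the group readily. On those two grounds the forecaster judged that the barrier should sit somewhat under that of a plain alkyl shift. Turning to the energies of the two ends, the forecaster assumed that the conjugated reactant would be well stabilised and that the allene product would lie well above it. A step of that sort, the forecaster inferred, should have a late transition state. The old carbon-carbon bond was expected to be considerably stretched and the new carbon-oxygen contact already fairly short. The forecaster thought that the contact to oxygen would be the shorter of the two distances, because of the smaller radius of oxygen and because of the lean toward the product.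

The geometry comes before the energy. In the reactant minimum the optimised structure has a C3-C6 distance of 1.49 Å at the reactant end of the path. At the saddle point the same pair of atoms shows a C3-C6 distance of 2.01 Å at the transition state. For this breaking bond, the forecast of 2.10 Å for C3-C6 came out 0.09 Å too long, which counts as a hit. The new contact is found with a C6-O1 distance of 1.74 Å, to be set beside a C6-O1 distance of 1.37 Å at the product end of the path. The blind forecast of 1.92 Å for C6-O1 at the transition state came out 0.18 Å too long.

The height of the saddle point needs a convention: unless something else is named, an energy here is an electronic energy at B3LYP-D3(BJ)/def2-SVP in the gas phase, and a barrier is counted from the minimum at the reactant end of the path. Single points at two further levels frame the value: a barrier of 75.2 kcal/mol in electronic energy above the minimum at the reactant end of the path at M06-2X/def2-TZVP//B3LYP-D3(BJ)/def2-SVP in the gas phase and a barrier of 74.8 kcal/mol in electronic energy above the minimum at the reactant end of the path at ωB97M-V/def2-TZVP//B3LYP-D3(BJ)/def2-SVP in the gas phase. On the surface of the geometry itself the calculation finds a barrier of 72.0 kcal/mol in electronic energy above the minimum at the reactant end of the path at B3LYP-D3(BJ)/def2-SVP in the gas phase. As to that height, the blind forecast of 52.0 kcal/mol for the barrier in electronic energy above the minimum at the reactant end of the path at B3LYP-D3(BJ)/def2-SVP in the gas phase came out 20.0 kcal/mol too low.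

What remains is where along the change the saddle point stands. One definition is needed here: by bond order is meant the Wiberg bond order in the IAO basis, by charge the IAO charge. In these terms, C6-O1 has covered 51% of the way to its product bond order at the transition state, and C3-C6 has covered 59% of the way to its product bond order. On average the two forming and breaking bonds stand at 55% of their change in bond order. Concerning the position, the blind forecast that the transition state would be late does not hold: the saddle point is central.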